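`CC/[CH:4]=[N+:2](/C)[O-:7].FC(F)(F)[C:5]#[CH:8]>>CC[C@@H:4]1[N:2](C)[O:7][CH:8]=[C:5]1C(F)(F)F`

`C/[N+:2]([O-:7])=[CH:4]/C#N.FC(F)(F)[C:5]#[CH:8]>>C[N:2]1[O:7][CH:8]=[C:5](C(F)(F)F)[C@@H:4]1C#N`

The two reactions drawn here belong to one class: read from left to right, each is a 1,3-dipolar cycloaddition of a nitrone to an alkyne.

The single change between the ethyl member and the cyano member is the group on C4: an ethyl group in the ethyl member, a cyano group in the cyano member. In both nitrones C4 also bears one hydrogen and is double-bonded to N2; N2 carries a methyl group and a formal positive charge, and N2 is singly bonded to O7, which carries a formal negative charge. The alkyne is the same in both members: C5 and C8 are joined by a triple bond, C5 bears a trifluoromethyl group, and C8 bears one hydrogen. Two bonds form, C4-C5 and O7-C8, and none breaks. C4-N2 drops to a single bond, and C5-C8 is a double bond in the product. The changed group sits directly on C4, an atom that gains a bond, and the trifluoromethyl group sits on C5, the other atom of that new bond. Each product is a neutral ring of five atoms, C4, N2, O7, C8 and C5, with a methyl group on N2, and C4 is a stereocentre bearing hydrogen and the ethyl or cyano group.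

The numbers compared are barriers at B3LYP-D3(BJ)/def2-SVP in the gas phase; a gap is called only where it is larger than 1.0 kcal/mol; one set of geometries, from B3LYP-D3(BJ)/def2-SVP, serves both kinds of energy, and the harmonic frequencies come from there too; the two barriers have the same kind of zero: the separated molecules; the free energies are for 298.15 K, each molecule taken as an ideal gas at 1 atm; two freely moving molecules have become one body at the saddle point, which trades translation and rotation for vibration, and the free energy counts this trade where the electronic energy does not.

The ethyl member's barrier stands at 2.3 kcal/mol and the cyano member's at 6.1 kcal/mol in electronic energy; the ethyl member's is the lower by 3.8 kcal/mol.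

In free energy one finds a barrier of 14.8 kcal/mol for the ethyl member and of 19.0 kcal/mol for the cyano member; the ethyl member's is the lower by 4.2 kcal/mol.

The change from electronic energy to free energy moves the ethyl member's barrier by +12.5 kcal/mol and the cyano member's by +12.9 kcal/mol; with its sign, as the cyano member's barrier less the ethyl member's, the gap reads +3.8 kcal/mol and then +4.2 kcal/mol: a move of 0.4 kcal/mol.

Over 332 counted pairs, made of 337 reactions of this class, the median size of a barrier's move is 13.5 kcal/mol, that of a gap's move 0.4 kcal/mol; 0.9 kcal/mol or less is the move of eight gaps in ten; the order that is called in electronic energy, in 222 pairs, stands in free energy in 196, is turned round in none and is too close to call in 26; this pair is among those counted.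

When a further pair of the class is taken up, the gap in electronic energy stands for the gap in free energy, give or take 0.9 kcal/mol in eight cases of ten; against a gap's 0.4 kcal/mol, a barrier's own median move is 13.5 kcal/mol: twice as much or more; how true the harmonic treatment is lies outside these numbers.

Worked on this pair: a move of 0.4 kcal/mol, within the allowance of 0.9 kcal/mol; the order of the two holds, with the ethyl member the lower in electronic energy as in free energy.

How often such an estimate holds was counted on some computed cases of the class; for further cases it may hold less often.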